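`C[CH:8]=[C:7]=O.CC(C)[CH:4]=[O:3]`

The forecaster thought of a thermal cycloaddition with no catalyst, in which a ketene adds across the carbonyl group of an aldehyde to close a four-membered lactone ring in one kinetic step. The drawn product has a four-membered ring of C4, C8, C7 and O3, with a methyl group on C8 and an isopropyl group on C4. The oxygen outside the ring stays on C7 as a carbonyl oxygen, and O3 becomes the ring oxygen. C8-C4 and C7-O3 are the new bonds, C8-C7 drops to a single bond, and C4-O3 drops to a single bond.

The forecaster reasoned that C7 would be the electrophilic site of the ketene and that the lone pair on O3 would engage it first. It reasoned that C8 would be the nucleophilic end and that it would then reach toward C4. The forecaster expected this carbon-carbon contact to trail because it would require twisting of the aldehyde plane. The methyl group on C8 was thought to donate into the ketene and mildly encourage that bond. The isopropyl group was thought to reduce the electrophilicity of C4 and delay the closure of the carbon-carbon bond further. The forecaster pictured C7-O3 as already advanced at the transition state and C8-C4 as still long. The forecaster concluded that averaging the advanced bond with the lagging one would put the transition state in the middle of the path. For the barrier, the forecaster reasoned that both partners would be unactivated, with no acid or Lewis acid to pull electron density from the aldehyde oxygen. It expected the joining of two molecules to add further to the free energy of activation through lost translational and rotational entropy.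

In the calculation, partner A is `C[CH:8]=[C:7]=O`, which bears C7 and C8, and partner B is `CC(C)[CH:4]=[O:3]`, which bears O3 and C4. The path has a single stage. The optimised saddle point has C8-C4 at 2.40 Å at the transition state. The forecast of 2.40 Å for C8-C4 was exactly right, which counts as a hit. The carbon-oxygen contact in the same structure comes out as C7-O3 at 1.71 Å. The forecast of 1.80 Å for C7-O3 was 0.09 Å too long, which counts as a hit. The finished ring has C8-C4 at 1.54 Å at the product end of the path and C7-O3 at 1.37 Å.

How far the bonding has moved at the saddle point is a separate question from the distances. The bond orders are of Wiberg's kind, in the IAO basis and the charges are IAO charges, at B3LYP-D3(BJ)/def2-SVP. The two new ring bonds appear with C8-C4 with a bond order of 0.29 at the transition state and C7-O3 with a bond order of 0.50. The old framework of the two partners has C8-C7 with a bond order of 1.38 and C4-O3 with a bond order of 1.43. C8-C4 stands at 30% of its change in bond order, and C7-O3 stands at 47% of its change in bond order. The two forming bonds have made 39% of their change in bond order on average. The blind forecast that the transition state would be central does not hold: the transition state is early. Electrons also pass between the two molecules: partner A has taken up 0.06 e of charge at the transition state, and partner B has given up 0.06 e of charge at the transition state.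

The energies come next. Unless something else is named, an energy here is a free energy (low modes after Grimme, 1 atm) at PBE0-D3(BJ)/def2-SVP on geometries from B3LYP-D3(BJ)/def2-SVP in the gas phase, and a barrier is counted from the separated molecules. The frontier orbitals of the first molecule are the HOMO of partner A at -6.2 eV at B3LYP-D3(BJ)/def2-SVP and the LUMO of partner A at -1.0 eV at B3LYP-D3(BJ)/def2-SVP. Those of the second are the HOMO of partner B at -6.9 eV at B3LYP-D3(BJ)/def2-SVP and the LUMO of partner B at -0.7 eV at B3LYP-D3(BJ)/def2-SVP. The gap from the HOMO of partner A to the LUMO of partner B at B3LYP-D3(BJ)/def2-SVP, 5.5 eV, is smaller than the gap from the HOMO of partner B to the LUMO of partner A at B3LYP-D3(BJ)/def2-SVP, 5.9 eV.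

Bending the molecules into the geometry of the saddle point has its price, and the calculation sets it at 21.7 kcal/mol of electronic energy to distort partner A into its transition-state shape at B3LYP-D3(BJ)/def2-SVP in the gas phase. Partner B needs 6.8 kcal/mol of electronic energy to distort partner B into its transition-state shape at B3LYP-D3(BJ)/def2-SVP in the gas phase. Against this cost stands an electronic interaction energy of -9.6 kcal/mol between the two distorted partners at the transition state at B3LYP-D3(BJ)/def2-SVP in the gas phase. The 21.7 kcal/mol of electronic energy to distort partner A, the 6.8 kcal/mol of electronic energy to distort partner B and the electronic interaction energy of -9.6 kcal/mol between them add up to the barrier of 18.9 kcal/mol in electronic energy above the separated molecules at B3LYP-D3(BJ)/def2-SVP in the gas phase. The whole step comes with a -23.8 kcal/mol reaction energy in free energy (low modes after Grimme, 1 atm) between the separate, relaxed molecules of the two sides at PBE0-D3(BJ)/def2-SVP//B3LYP-D3(BJ)/def2-SVP in the gas phase. The crossing itself demands a barrier of 31.4 kcal/mol in free energy (low modes after Grimme, 1 atm) above the separated molecules at PBE0-D3(BJ)/def2-SVP//B3LYP-D3(BJ)/def2-SVP in the gas phase. The blind forecast of 33.0 kcal/mol for the barrier in free energy (low modes after Grimme, 1 atm) above the separated molecules at PBE0-D3(BJ)/def2-SVP//B3LYP-D3(BJ)/def2-SVP in the gas phase was 1.6 kcal/mol too high, which counts as a hit.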